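In the diazo compound `C[CH:5]=[N+:7]=[N-:6]`, the carbon C5 carries one methyl group and one hydrogen and is double-bonded to the central nitrogen N7, which bears the formal positive charge, while the terminal nitrogen N6 bears the formal negative charge. In the imine `C[C:2](C)=[N:1]C(F)(F)F`, the carbon C2 carries two methyl groups, and N1, its double-bonded partner, carries a trifluoromethyl group. The reaction as drawn is `C[CH:5]=[N+:7]=[N-:6].C[C:2](C)=[N:1]C(F)(F)F>>C[C@H:5]1[N:7]=[N:6][N:1](C(F)(F)F)[C:2]1(C)C`. The step drawn here, read from left to right, is a 1,3-dipolar cycloaddition of a diazo compound to an imine. The product, `C[C@H:5]1[N:7]=[N:6][N:1](C(F)(F)F)[C:2]1(C)C`, is a single molecule with a ring of five atoms, running C5, N7, N6, N1, C2, and it carries no formal charges. Two bonds form: C5-C2 joins the two carbons, and N6-N1 joins the terminal nitrogen of the diazo compound to the imine nitrogen. C5-N7 drops to a single bond, and C2-N1 drops to a single bond. N7-N6 stands in the ring as a double bond. N1 ends with three single bonds, to N6, to C2 and to the carbon of the trifluoromethyl group. C5 is drawn with a defined configuration, a stereocentre that is new on the product side. The energies are electronic, in the gas phase; one set of geometries, optimised at B3LYP-D3(BJ)/def2-SVP, serves both levels; a reaction energy is the difference between the separate, relaxed molecules of the two sides. At B3LYP-D3(BJ)/def2-SVP this step's reaction energy is -23.2 kcal/mol; at ωB97M-V/def2-TZVP it is -26.0 kcal/mol: the reaction energy shifts by -2.8 kcal/mol. Within the class, over 68 counted steps, the same change of level shifts the reaction energy by -2.1 kcal/mol in the median, by -3.3 kcal/mol to -1.1 kcal/mol in eight of ten; among those counted, this step lies inside that span. Given a further step of the class, its reaction energy at B3LYP-D3(BJ)/def2-SVP less 2.1 kcal/mol stands for the one at ωB97M-V/def2-TZVP, usually to within 1.2 kcal/mol, that span's farthest reach from its median; such a margin covers the move from one level to the other and says nothing of the error left at the second. On this step: -23.2 kcal/mol less 2.1 kcal/mol gives -25.3 kcal/mol; the calculation at ωB97M-V/def2-TZVP has -26.0 kcal/mol; the difference, 0.7 kcal/mol, is inside the margin.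

How often such an estimate holds was counted on some computed cases of the class; for further cases it may hold less often.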